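`CC(C)(C)c1cn[c:6]([O:7]/[CH:9]=[N:4]/C)nc1`

Let us look at what is drawn before anything else. A pyrimidine ring carries O7 on C6, and C6 stands between the two ring nitrogens. O7 is bonded to C9, a carbon with one hydrogen, and C9 is double-bonded to N4, which bears a methyl group. A tert-butyl group sits on the ring carbon across from C6. We write the step as `CC(C)(C)c1cn[c:6]([O:7]/[CH:9]=[N:4]/C)nc1>>CC(C)(C)c1cn[c:6]([N:4](C)[CH:9]=[O:7])nc1`. As drawn, from left to right, this step is a Chapman rearrangement. The new bond C6-N4 forms and C6-O7 breaks, while O7-C9 rises to a double bond and C9-N4 drops to a single bond.

What should this cost? From these structures one would expect C6 to be open to attack by N4, with both ring nitrogens taking up the negative charge. The forecaster reasoned that this should make the attack far easier than on a plain benzene ring. It argued that the tight cyclic geometry and the loss of a strong aryl carbon-oxygen bond would still make the step costly. The forecaster expected the product to be clearly the more stable end, and it judged that an amide carbonyl with a delocalized nitrogen lone pair should outweigh a carbon-nitrogen double bond and an aryl ether oxygen.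

Now we need a number on the board. Unless something else is named, barriers are counted from the reactant at its lowest located minimum and given in electronic energy, in the gas phase, at ωB97M-V/def2-TZVP//B3LYP-D3(BJ)/def2-SVP. We start from the bare electronic energy, where the calculation finds a barrier of 36.7 kcal/mol at ωB97M-V/def2-TZVP//B3LYP-D3(BJ)/def2-SVP in the gas phase, in electronic energy, above the reactant at its lowest located minimum. The blind forecast of 31.0 kcal/mol for the barrier in electronic energy above the reactant at its lowest located minimum at ωB97M-V/def2-TZVP//B3LYP-D3(BJ)/def2-SVP in the gas phase turned out 5.7 kcal/mol too low.

Zero-point energy is the vibrational energy that a molecule retains even in its lowest vibrational state. With that term included, we write a barrier of 35.5 kcal/mol at ωB97M-V/def2-TZVP//B3LYP-D3(BJ)/def2-SVP in the gas phase, in electronic energy with zero-point energy, above the reactant at its lowest located minimum. Enthalpy is the next kind, and it comes to a barrier of 35.3 kcal/mol at ωB97M-V/def2-TZVP//B3LYP-D3(BJ)/def2-SVP in the gas phase, in enthalpy, above the reactant at its lowest located minimum. Free energy follows, with a barrier of 36.6 kcal/mol at ωB97M-V/def2-TZVP//B3LYP-D3(BJ)/def2-SVP in the gas phase, in free energy (harmonic, 1 atm), above the reactant at its lowest located minimum. The treatment of the low modes changes, and we have a barrier of 36.0 kcal/mol at ωB97M-V/def2-TZVP//B3LYP-D3(BJ)/def2-SVP in the gas phase, in free energy (low modes after Grimme, 1 atm), above the reactant at its lowest located minimum. The standard state is the last switch, which leaves us with a barrier of 36.0 kcal/mol at ωB97M-V/def2-TZVP//B3LYP-D3(BJ)/def2-SVP in the gas phase, in free energy (low modes after Grimme, 1 M), above the reactant at its lowest located minimum.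

Where does the step lead? The path ends in a -16.1 kcal/mol reaction energy at ωB97M-V/def2-TZVP//B3LYP-D3(BJ)/def2-SVP in the gas phase, in electronic energy, between the minima at the two ends of the path. The same path shows a -19.8 kcal/mol reaction energy at B3LYP-D3(BJ)/def2-SVP in the gas phase, in electronic energy, between the minima at the two ends of the path. The step has a -23.9 kcal/mol reaction energy at ωB97M-V/def2-TZVP//B3LYP-D3(BJ)/def2-SVP in the gas phase, in electronic energy, between the reactant and the product, each at its lowest located minimum. The blind forecast of -16.0 kcal/mol for the reaction energy in electronic energy between the reactant and the product, each at its lowest located minimum at ωB97M-V/def2-TZVP//B3LYP-D3(BJ)/def2-SVP in the gas phase turned out 7.9 kcal/mol too high.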